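What has to be known before anything is claimed about this step? Start with the drawing: `F[C:1]F.O=C[C:6](Br)=[CH2:3]>>O=C[C@@:6]1(Br)[C:1](F)(F)[CH2:3]1`. C1 carries two fluorine atoms and nothing else. C6 carries a bromine atom and the aldehyde group, and C3 is a methylene end. The bonds C1-C3 and C1-C6 form, and C3-C6 drops to a single bond. The product holds a ring of three carbons. The step drawn here, read from left to right, is an addition of a singlet carbene to an alkene (cyclopropanation).

A claim about the barrier of this step needs answers to three questions. How high is the saddle point? In which kind of energy is that height stated? From which starting point is it counted?

The level is ωB97M-V/def2-TZVP//B3LYP-D3(BJ)/def2-SVP in the gas phase, the energies are given in electronic energy and a barrier is counted from the separated molecules, unless something else is named. Bare electronic energy is the place to begin: the calculation gives a 5.9 kcal/mol barrier at ωB97M-V/def2-TZVP//B3LYP-D3(BJ)/def2-SVP in the gas phase, in electronic energy, above the separated molecules. What becomes of that height once the zero-point energy is counted? The answer is a 7.2 kcal/mol barrier at ωB97M-V/def2-TZVP//B3LYP-D3(BJ)/def2-SVP in the gas phase, in electronic energy with zero-point energy, above the separated molecules. The enthalpy of activation is the enthalpy of the saddle point minus the enthalpy of the starting molecules, at the same temperature and at constant pressure. For this step it comes out as a 6.9 kcal/mol barrier at ωB97M-V/def2-TZVP//B3LYP-D3(BJ)/def2-SVP in the gas phase, in enthalpy, above the separated molecules.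

Free energy comes next, and the computed value is an 18.1 kcal/mol barrier at ωB97M-V/def2-TZVP//B3LYP-D3(BJ)/def2-SVP in the gas phase, in free energy (harmonic, 1 atm), above the separated molecules. What happens when the low modes are handled differently? The calculation then has an 18.8 kcal/mol barrier at ωB97M-V/def2-TZVP//B3LYP-D3(BJ)/def2-SVP in the gas phase, in free energy (low modes after Grimme, 1 atm), above the separated molecules. And the standard state? A change of it brings a 16.2 kcal/mol barrier at ωB97M-V/def2-TZVP//B3LYP-D3(BJ)/def2-SVP in the gas phase, in free energy (harmonic, 1 M), above the separated molecules. The low-mode treatment on that standard state brings a 16.9 kcal/mol barrier at ωB97M-V/def2-TZVP//B3LYP-D3(BJ)/def2-SVP in the gas phase, in free energy (low modes after Grimme, 1 M), above the separated molecules.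

All of these heights start from the separated molecules. The two partners also form a complex, a minimum at the reactant end of the path, and that minimum is a zero of its own. What does the saddle point stand at over it? In electronic energy the calculation finds a 7.1 kcal/mol barrier at ωB97M-V/def2-TZVP//B3LYP-D3(BJ)/def2-SVP in the gas phase, in electronic energy, above the complex of the two partners. In free energy the same zero brings a 10.9 kcal/mol barrier at ωB97M-V/def2-TZVP//B3LYP-D3(BJ)/def2-SVP in the gas phase, in free energy (harmonic, 1 atm), above the complex of the two partners. The low-mode treatment brings a 9.5 kcal/mol barrier at ωB97M-V/def2-TZVP//B3LYP-D3(BJ)/def2-SVP in the gas phase, in free energy (low modes after Grimme, 1 atm), above the complex of the two partners. How far apart do the two zeros lie? Counted from the complex of the two partners the barrier in electronic energy at B3LYP-D3(BJ)/def2-SVP in the gas phase is 3.1 kcal/mol higher than counted from the separated molecules. The depth of the complex is no sharp number here: in a double-zeta basis close partners borrow each other's basis functions, and that lowers both the complex and the transition state by a few kcal/mol against the separated molecules.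

Where does the step lead? The step has a reaction energy of -44.9 kcal/mol at ωB97M-V/def2-TZVP//B3LYP-D3(BJ)/def2-SVP in the gas phase, in electronic energy, between the minima at the two ends of the path. The step shows a reaction energy of -48.1 kcal/mol at B3LYP-D3(BJ)/def2-SVP in the gas phase, in electronic energy, between the minima at the two ends of the path.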